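Which bonds have to be made, and which have to give way, in `O=[C:9]=[C:8](Cl)Cl.C[C:7]#[CH:4]>>C[C:7]1=[CH:4][C:8](Cl)(Cl)[C:9]1=O`? Two new bonds must form, C8-C4 and C9-C7. Neither partner loses an atom, so no bond breaks outright. Two bonds that are already there change their order: C8-C9 drops to a single bond, and C7-C4, a triple bond on the left, is a double bond on the right.

Now take the partners one at a time. What is `O=[C:9]=[C:8](Cl)Cl`? It is dichloroketene, with C9 in the middle, double-bonded to the oxygen on one side and to C8 on the other. C8 carries both chlorine atoms and bears no hydrogen. And `[CH:4]#[C:7]C`? It is propyne, a chain of three carbons with its triple bond at one end. C7 is the inner alkyne carbon, the one that bears the methyl group, and C4 is the terminal carbon, the one that bears the hydrogen.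

Which carbon of the ketene goes to which carbon of the alkyne? You can read that off the product `C[C:7]1=[CH:4][C:8](Cl)(Cl)[C:9]1=O`: C9 is bonded to C7, and C8 is bonded to C4. So the carbonyl carbon stands next to the carbon with the methyl group, and the carbon with the two chlorine atoms stands next to the carbon with the hydrogen. What does that make? Walk round the ring: C7, C4, C8, C9 and back to C7. That is a four-membered ring, and every atom in it is carbon. It holds one carbon-carbon double bond, C7-C4, and the oxygen stays outside the ring as the carbonyl oxygen on C9. C8 now has four single bonds, two of them to chlorine. All the atoms of the two partners end up in the one product.

So how high is the barrier on the way to this ring? Energies are electronic, at B3LYP-D3(BJ)/def2-SVP; the barrier is counted from the complex of the two partners; each number in a solvent rests on single points at the gas-phase geometries and is set against the gas phase; 0.5 kcal/mol or less counts as about the same. The calculation finds for this step a barrier of 19.2 kcal/mol in the gas phase. For acetonitrile, the conductor-like model lowers the barrier by 4.2 kcal/mol; SMD lowers it by 4.6 kcal/mol. For toluene, the conductor-like model lowers the barrier by 2.1 kcal/mol; SMD lowers it by 2.5 kcal/mol. Of the two solvents in the conductor-like model, acetonitrile gives the lower barrier, by 2.1 kcal/mol. By charge is meant the IAO charge. The labelled atoms are the ketene carbons C8 and C9 and the alkyne carbons C7 and C4, where C8-C4 and C9-C7 form, C8-C9 drops to a single bond, and C7-C4 is a triple bond on the left and a double bond on the right. At the transition state the labelled atoms bear 0.32 e less charge, signs aside, than at the reactant end of the path. In every 100 steps computed alike whose labelled atoms bear over 0.10 e less charge, signs aside, at the transition state, acetonitrile in the conductor-like model lowers the barrier in 31, raises it in 34 and leaves it about the same in 35: this step belongs to the 31 with the lower barrier; in SMD acetonitrile lowers this step's barrier.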